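`C1C[N+:5]([O-:9])=[CH:7]C1.FC(F)(F)[N:3]=[CH2:2]`

The bonds C7-C2 and O9-N3 have to form, and the double bonds C7-N5 and C2-N3 have to drop to single bonds, in `C1C[N+:5]([O-:9])=[CH:7]C1.FC(F)(F)[N:3]=[CH2:2]>>FC(F)(F)[N:3]1[O:9][N:5]2CCC[C@H:7]2[CH2:2]1`. The step drawn here, read from left to right, is a 1,3-dipolar cycloaddition of a nitrone to an imine. This way round is one of two ways in which these two partners could add; calculation alone does not settle which way such partners take in an experiment. The first reactant is a cyclic nitrone: a five-membered ring of N5, C7 and three methylene carbons, with a single hydrogen on C7. N5 is formally positive and bears O9, which is formally negative. The second reactant is an imine, with C2 as its methylene end and the trifluoromethyl group on N3. The product is a bicycle that carries no formal charges. Its new five-membered ring consists of N3, O9, N5, C7 and C2, and it shares the bond between N5 and C7 with the ring of the nitrone. O9 now stands between two nitrogens, N3 and N5. N3 has three single bonds, to O9, to C2 and to the carbon of the trifluoromethyl group. C7 has become a stereocentre, drawn with one configuration, and bears C2, N5, a ring methylene carbon and its hydrogen. The energies are electronic, in the gas phase; by reaction energy is meant the difference between the separate, relaxed molecules of the two sides; the two levels differ in how the energy is computed, not in the structures: the geometries are those of B3LYP-D3(BJ)/def2-SVP. The reaction energy of this step is 2.3 kcal/mol at B3LYP-D3(BJ)/def2-SVP, 0.4 kcal/mol at ωB97M-V/def2-TZVP, a shift of -1.9 kcal/mol. Within the class, over 73 counted steps, the median shift is -2.9 kcal/mol, with eight of ten between -5.4 kcal/mol and -1.5 kcal/mol; not among those counted, this step lies inside that span. Given a further step of the class, the class's rule gives that step's reaction energy at ωB97M-V/def2-TZVP as the one at B3LYP-D3(BJ)/def2-SVP less 2.9 kcal/mol, allowing 2.5 kcal/mol, that span's farthest reach from its median; that margin is on the change of level alone. This step by the rule: 2.3 kcal/mol less 2.9 kcal/mol comes to -0.6 kcal/mol; the calculation at ωB97M-V/def2-TZVP has 0.4 kcal/mol; the two values lie 1.0 kcal/mol apart, inside the margin.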